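`FC(F)(F)[C:7]1=[C:5](Cl)[C:1](=[O:2])[C:10](=[O:4])[O:8]1>>[O+:4]#[C-:10].FC(F)(F)[C:7](=[O:8])[C:5](Cl)=[C:1]=[O:2]`

`CC[C:5]1=[C:7](C(F)(F)F)[O:8][C:10](=[O:4])[C:1]1=[O:2]>>CC[C:5]([C:7](C(F)(F)F)=[O:8])=[C:1]=[O:2].[C-:10]#[O+:4]`

The two reactions shown share their class: either one, taken from left to right as drawn, is a loss of carbon monoxide from a furan-2,3-dione to an alpha-oxoketene.

In both reactions the left-hand side is one molecule, built on the same five-membered ring of C1, C5, C7, O8 and C10, with a trifluoromethyl group on C7 and carbonyl oxygens O2 on C1 and O4 on C10. The right-hand side of each reaction holds two molecules: carbon monoxide, made up of C10 and O4, and an open chain in which C7 carries O8 and C5 links C7 to C1, which carries O2. Two bonds of the ring break, O8-C10 and C10-C1, and no bond appears between atoms that are unconnected on the left-hand side. In the right-hand side, O8-C7 rises to a double bond, C1-C5 rises to a double bond and C10-O4 rises to a triple bond, whereas C5-C7 drops to a single bond. The one group that is changed stands on C5: a chlorine atom in the chloro member, an ethyl group in the ethyl member. On both sides it sits directly on an atom whose bonds change. That atom, C5, is a ring carbon on the left-hand side and the chain carbon between C1 and C7 on the right-hand side, and it is next to C1, one end of the C10-C1 bond that breaks.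

One definition serves both members: right-hand side less left-hand side, taken between the separate, relaxed molecules of the two sides; at neither level is a structure relaxed again: reactants and products stand as optimised at B3LYP-D3(BJ)/def2-SVP; reaction energies are ranked with their signs, the more negative being the lower, and not ranked at 1.0 kcal/mol or less apart; what is compared throughout is the electronic reaction energy in the gas phase.

For the reaction energy at M06-2X/def2-TZVP the calculation returns 13.8 kcal/mol for the chloro member and 11.2 kcal/mol for the ethyl member: the ethyl member is lower in reaction energy by 2.6 kcal/mol.

The chloro member's reaction energy at ωB97M-V/def2-TZVP amounts to 13.7 kcal/mol, the ethyl member's to 11.7 kcal/mol, so that the ethyl member lies 2.0 kcal/mol lower.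

On paper, the ethyl member's reaction forwards and the chloro member's backwards add up to an exchange, whose energy is the ethyl member's reaction energy less the chloro member's.

From M06-2X/def2-TZVP to ωB97M-V/def2-TZVP, -0.1 kcal/mol is the shift of the chloro member's reaction energy and +0.5 kcal/mol that of the ethyl member's; that takes the difference from -2.6 kcal/mol to -2.0 kcal/mol: a change of 0.6 kcal/mol.

In this class, where 345 pairs of 238 reactions are counted, by size, reaction energies shift by 0.6 kcal/mol in the median and differences change by 0.2 kcal/mol; eight in ten differences change by no more than 0.7 kcal/mol; for the 197 pairs that can be ranked at M06-2X/def2-TZVP, the ranking at ωB97M-V/def2-TZVP is the same in 184, reversed in none and too close to call in 13; that count includes this pair.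

For one more pair from the class, the difference at ωB97M-V/def2-TZVP can be put equal to the one at M06-2X/def2-TZVP, a rule that is off by 0.7 kcal/mol or less eight times out of ten; the ranking is kept in 184 of 197 ranked pairs; one reaction energy alone shifts by 0.6 kcal/mol in the median, at least double the 0.2 kcal/mol of a difference; the counts compare one setting with the other and give no verdict on either level.

Carried over unchanged, this pair's difference would be off by 0.6 kcal/mol, within the 0.7 kcal/mol allowed; at M06-2X/def2-TZVP as at ωB97M-V/def2-TZVP, the lower reaction energy belongs to the ethyl member.

How often such an estimate holds was counted on some computed cases of the class; for further cases it may hold less often.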